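The bonds that have to be made and broken can be read off the drawing: `F[C:4]([CH:6]=[CH2:8])=[CH2:5].O=C1C=CC(=O)[CH:1]=[C:2]1Br>>O=C1C=CC(=O)[C@H:1]2[CH2:5][C:4](F)=[CH:6][CH2:8][C@@:2]12Br`. The step drawn here, read from left to right, is a Diels-Alder reaction.

C8-C2 and C5-C1 are the two new bonds, each joining a carbon of one molecule to a carbon of the other, and no bond breaks outright. On the left stand two molecules. The diene `[CH2:8]=[CH:6][C:4](=[CH2:5])F` is a chain of four carbons, C5, C4, C6 and C8, with C4-C5 and C8-C6 as its two double bonds. Its partner `O=C1C=CC(=O)[C:2](Br)=[CH:1]1` is a quinone, a six-membered ring with two carbonyl groups, and C2-C1 is the ring double bond that reacts. C5 and C8 are the methylene ends of the diene. Fluorine sits on C4, the inner carbon beside the C5 end. On the quinone, bromine sits on C2 and hydrogen on C1, so C8 bonds to the carbon with bromine and C5 to the carbon with hydrogen.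

On the right stands one molecule, `O=C1C=CC(=O)[C@:2]2(Br)[CH2:8][CH:6]=[C:4](F)[CH2:5][C@H:1]12`. C4-C5, C8-C6 and C2-C1 each drop to a single bond, and C6-C4 rises to a double bond. The new six-membered ring runs through C1, C5, C4, C6, C8 and C2, and it shares C2-C1 with the quinone ring. C1 and C2 are stereocentres in the product, each drawn with a defined configuration.

Energies, geometries and harmonic frequencies alike come from B3LYP-D3(BJ)/def2-SVP, gas phase; throughout this class two molecules become one; the two reaction energies told here are taken between the separate, relaxed molecules of the two sides, as the product side's energy less the reactant side's; 298.15 K, every species an ideal gas at 1 atm. This step's reaction energy is -44.0 kcal/mol in electronic energy and -25.0 kcal/mol in free energy: a correction of +19.0 kcal/mol. Two molecules end as one, so free motion has turned into vibration: the entropy term alone comes to +15.3 kcal/mol; the remaining +3.7 kcal/mol of the correction comes from zero-point energy and thermal enthalpy. Over 22,021 computed steps of every class in which two molecules become one (up to 28 non-hydrogen atoms), around a median of +18.1 kcal/mol, four in five of the corrections lie from +16.1 kcal/mol to +19.7 kcal/mol; so a step of no known class is estimated by its electronic reaction energy plus 18.1 kcal/mol, with 2.0 kcal/mol as the margin. The margin is too narrow for some kinds of joining, though, whose correction is only about 15 kcal/mol. Among 4,078 counted steps of this class the median correction is +18.9 kcal/mol; +17.3 kcal/mol to +19.7 kcal/mol holds four in five; the step told here stands inside that range. With the class known, add 18.9 kcal/mol to a further step's electronic reaction energy to get the one in free energy, with a margin of 1.6 kcal/mol, as far as that range reaches from the median; a margin here is on the correction alone, not on the reaction energy's own accuracy. The coarser rule, worked on this step, gives -25.9 kcal/mol where the calculation has -25.0 kcal/mol: 0.9 kcal/mol apart, inside the coarser rule's margin of 2.0 kcal/mol. With the class known, -44.0 kcal/mol plus 18.9 kcal/mol comes to -25.1 kcal/mol, which leaves 0.1 kcal/mol to the computed -25.0 kcal/mol, inside the class's margin of 1.6 kcal/mol; on this step the class's rule is the closer of the two.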